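Which bonds change in the step `C[N@@+:3]1(NN)[CH-:6][C@@H:2]1O>>C[N:3](NN)/[CH:6]=[CH:2]\O`, between which atoms, and what barrier belongs to it? The reactant is drawn on a three-membered ring of one nitrogen and two carbons. N3 bears a methyl group and a hydrazinyl chain of two further nitrogens, and it carries the formal positive charge. C6, its neighbour in the ring, bears one hydrogen and the formal negative charge. C2, the third ring atom, bears one hydrogen and a hydroxyl group. A class here gathers steps in which the same bonds change; in this step a carbon-nitrogen bond breaks and a carbon-carbon single bond becomes a double bond; its fellow members are steps that start from one molecule, from a public data set, recomputed here. Membership goes by the changing bonds and by which of them share an atom, not by what else the molecule bears; the largest member has 10 non-hydrogen atoms. Reactant and product are isomers, and one molecule gives one molecule. The carbon-nitrogen bond that is lost is N3-C2, a bond of the ring, and its breaking leaves an open chain. C6-C2, a single bond in the reactant, rises to a double bond. The product carries no formal charge. What is new in it is that double bond, with N3 and the hydroxyl group cis across it. C6 now bears N3 and its hydrogen on a double-bond carbon, which makes the product an enamine. C2 bears the hydroxyl group and its hydrogen on the other end of the same double bond, which makes the product an enol as well. N3 is now a neutral nitrogen with three neighbours. B3LYP-D3(BJ)/def2-SVP for energies, geometries and harmonic frequencies alike, an ideal gas at 298.15 K and 1 atm; in this class one molecule passes through the saddle point, and barriers count from the minimum at the reactant end of the path. Three terms lead from the electronic barrier to the free energy of activation: zero-point energy, thermal enthalpy, and minus the temperature times the entropy, each as a change. In free energy the barrier of this step reads 7.7 kcal/mol, in electronic energy 9.2 kcal/mol: they differ by the correction, -1.5 kcal/mol. -0.3 kcal/mol is the entropy term by itself: translation and nearly all rotation of the single molecule carry through to the saddle point unchanged. Over 74 counted steps of the class: a median correction of -1.0 kcal/mol, -1.6 kcal/mol to -0.5 kcal/mol for four in five; this step's correction lies inside that range. For a further step of the class: its electronic barrier less 1.0 kcal/mol, margin 0.6 kcal/mol: enough in at least four of five counted steps. For this step the median correction gives 8.2 kcal/mol, the computed barrier 7.7 kcal/mol: a gap of 0.5 kcal/mol, inside the margin.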